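`c1c(ccc(c1)Cl)Cn1cc(c2c1cccc2)[C:8]([C:4]([NH:5][c:7]1onc(C)[cH:3]1)=[O:1])=[O:2]`

An isoxazole ring bearing a methyl group and an indole ring system are linked by a chain of two carbonyl carbons: C7 of the isoxazole sits on the amide nitrogen N5, N5 sits on C4, C4 on C8, and C8 on the indole, whose ring nitrogen carries a chlorobenzyl group. `c1c(ccc(c1)Cl)Cn1cc(c2c1cccc2)[C:8]([C:4]([NH:5][c:7]1onc(C)[cH:3]1)=[O:1])=[O:2]` The moving part is C4-N5, the bond between the carbonyl carbon holding O1 and the nitrogen holding H5 and C7. No bond forms or breaks: this is a turn about the carbon-nitrogen bond of an N-aryl amide. In the first minimum C7 stands on the side of O1, and in the second minimum H5 does. The origin of energies and geometries is the neural network potential OrbMol v2.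

The forecaster saw the drawing, the kind of step and a note on the starting form, and no number. It read the start as an ordinary trans secondary amide, with H5 making a weak contact to O2 and the ring hydrogen on C3 touching O1 lightly. It reasoned that turning about C4-N5 broke the overlap of the nitrogen lone pair with the carbonyl, and it weighed opposing effects: the electron-poor isoxazole already drew on that lone pair and lowered the barrier, while the adjacent ketone made C4 more electrophilic and the lost hydrogen contact raised it. It judged the net result to fall a little below a plain secondary amide. The end, it thought, put the heteroaryl ring on the same side as the indolyl ketone with H5 beside O1, which lost the contact, added crowding and dipole repulsion, and placed that form clearly higher. At the saddle it pictured C4-N5 stretching to a near single bond, with some donation into the ring changing its character without shortening it much.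

Barriers count from the first minimum, as gas-phase electronic energy. The path climbs over a barrier of 19.3 kcal/mol. The path began from a single starting conformer. The second minimum sits 3.5 kcal/mol above the first. The same top carries a barrier of 15.8 kcal/mol for the way back. The guess for the barrier, 17.0 kcal/mol, ended up 2.3 kcal/mol too low. The forecast of 5.5 kcal/mol for the end minus the start proved 2.0 kcal/mol too high. OrbMol v2 approximates ωB97M-V with def2-TZVPD. C4-N5 reads 1.44 Å at the saddle point, against 1.36 Å in the first minimum and 1.37 Å in the second minimum. For the axis at the transition state the forecast came to 1.43 Å, 0.01 Å too short. At the saddle point the angle sum at N5 comes to about 345°; it is 360° in the first minimum and 358° in the second minimum. At the saddle point the torsion O1-C4-N5-H5 comes to 72°; it is about -175° in the first minimum and about 0° in the second minimum. At the saddle point the torsion angle O1-C4-N5-C7 comes to -62°; it is about 0° in the first minimum and about -165° in the second minimum. At the saddle point both groups on N5 lean toward O1, one on each face of the carbonyl plane. At the saddle point the contact H5···O2 is 3.5 Å; it is 2.1 Å in the first minimum and 3.9 Å in the second minimum. The group joined through C7-N5 turns as well. In the first minimum the tilt about C7-N5, counted from flat, is about 50°, at the transition state about 35°, in the second minimum about 25°. A turn about C4-C8 comes with the motion. The twist about C4-C8 (zero when flat) reads about 35° at the saddle, against about 5° in the first minimum and about 55° in the second minimum. C4-C8 moves from 1.55 Å through 1.54 Å at the saddle to 1.53 Å. Only one of the two paths over the top was calculated.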